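`CC[N+:6](=[CH2:5])[O-:3].CC[C:1](C)=[CH2:7]`

Five atoms make the ring to keep an eye on: C5, N6 and O3 in one partner, C1 and C7 in the other. As drawn: `CC[N+:6](=[CH2:5])[O-:3].CC[C:1](C)=[CH2:7]>>CC[N:6]1[CH2:5][C@@:1](C)(CC)[CH2:7][O:3]1`. As drawn, from left to right, this step is a 1,3-dipolar cycloaddition of a nitrone to an alkene.

Left side, the nitrone `[CH2:5]=[N+:6]([O-:3])CC`. C5 is a methylene end, double-bonded to N6. N6 carries the ethyl group and the formal plus charge, and O3 is bonded to N6 with the formal minus charge. That makes a chain of three atoms with two open ends, C5 and O3. Then the alkene `[CH2:7]=[C:1](C)CC`. C1 carries a methyl group and an ethyl group and is double-bonded to C7, the other methylene end.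

Right side, `CC[N:6]1[CH2:5][C@@:1](C)(CC)[CH2:7][O:3]1`. Going around the five-membered ring: N6, C5, C1, C7, O3, and back to N6. The formal charges are gone. N6 keeps its ethyl group, and C1 keeps its methyl and ethyl groups and now has four carbon neighbours.

Reading the two sides against each other, two bonds form: C5-C1 and O3-C7. C5-N6 drops to a single bond, and C1-C7 drops to a single bond. N6-O3 is drawn single on both sides. The path in these notes goes through the exo transition state, with the methyl group on C1 as the reference group.

Conventions for these notes: here the level is B3LYP-D3(BJ)/def2-SVP in the gas phase, energies are told in electronic energy and a barrier is measured from the complex of the two partners, save where something else is named. One more to keep straight: the bond orders are of Wiberg's kind, in the IAO basis.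

The atoms to watch are C5 and C1 in one pair, O3 and C7 in the other. 3% into the stretch of the path in which the bonds change, the electronic energy at B3LYP-D3(BJ)/def2-SVP in the gas phase stands at 7.4 kcal/mol above the complex of the two partners; C5-C1 is 2.73 Å long (bond order 0.05), O3-C7 is 2.54 Å long (0.06).

Where does the transition state lie? The transition state is reached at 50% of the stretch of the path in which the bonds change.

How far have the forming bonds come at that point? At the transition state the two forming bonds stand, on average, at 40% of their change in bond order; under 40% counts as early and over 60% as late, so it is central; the per cent of the stretch measures something else, the place on the way. The path runs in one stage.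

How high does that transition state stand? The calculation gives a 17.9 kcal/mol barrier at B3LYP-D3(BJ)/def2-SVP in the gas phase, in electronic energy, above the complex of the two partners. Beside it stands a 21.1 kcal/mol barrier at ωB97M-V/def2-TZVP//B3LYP-D3(BJ)/def2-SVP in the gas phase, in electronic energy, above the complex of the two partners.

Now back to the same two pairs, C5 with C1 and O3 with C7. 73% into the stretch of the path in which the bonds change, the electronic energy at B3LYP-D3(BJ)/def2-SVP in the gas phase stands at 10.0 kcal/mol above the complex of the two partners; C5-C1 is 1.87 Å long (bond order 0.73), O3-C7 is 1.89 Å long (0.66). The point at 73% of that stretch is not the path's end: its energy stands 30.4 kcal/mol above the minimum at the product end of the path. The step comes with a -20.4 kcal/mol reaction energy at B3LYP-D3(BJ)/def2-SVP in the gas phase, in electronic energy, between the minima at the two ends of the path.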